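`CC(=O)c1ccc([C:8]2=[C:7](C)[C:4](=[O:3])[C:10](=[O:2])[O:9]2)cc1`

The bonds to be made and broken lie among O9, C10, C4, C7 and C8 in this reaction: `CC(=O)c1ccc([C:8]2=[C:7](C)[C:4](=[O:3])[C:10](=[O:2])[O:9]2)cc1>>CC(=O)c1ccc([C:8]([C:7](C)=[C:4]=[O:3])=[O:9])cc1.[C-:10]#[O+:2]`.

The step drawn here, read from left to right, is a loss of carbon monoxide from a furan-2,3-dione to an alpha-oxoketene.

What does the reactant hold at these atoms? A five-membered ring runs through O9, C8, C7, C4 and C10. C8 and C7 share the double bond of the ring. C4 carries O3 as a ketone carbonyl. C10 stands next to it, carries O2 as a carbonyl of its own and is tied to the ring oxygen O9 as an ester link. C10 bears nothing else.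

What sits on the ring? C7 bears a methyl group. C8 bears a phenyl ring with an acetyl group para to C8, and this acetyl group is drawn alike on both sides of the arrow.

Which bonds break? Two do, O9-C10 and C10-C4, and no bond is drawn as forming. The ring opens, and C10 departs with O2 as carbon monoxide, C10-O2 rising to a triple bond.

What becomes of the atoms that stay in the chain? O9 remains on C8, and O9-C8 rises to a double bond: C8 is now a ketone carbon bearing the substituted phenyl ring. C7-C8 drops to a single bond. C4-C7 rises to a double bond, and C4, still carrying O3, is now the ketene carbon, with C7 bearing the methyl group and C8.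

Counted from the reactant at its lowest located minimum: electronic energies, gas phase, geometries from B3LYP-D3(BJ)/def2-SVP throughout.

This step's barrier reads 35.7 kcal/mol at B3LYP-D3(BJ)/def2-SVP and 31.4 kcal/mol at B3LYP-D3(BJ)/def2-TZVP, a move by -4.3 kcal/mol.

The class's own record, 219 steps computed alike: a median move of -3.4 kcal/mol, eight of ten from -4.3 kcal/mol to -2.9 kcal/mol: this step lies at the lower edge of that span.

In eight of ten or more of these steps the class's median, added to the barrier at B3LYP-D3(BJ)/def2-SVP, gave the barrier at B3LYP-D3(BJ)/def2-TZVP to within 0.9 kcal/mol: on a next step of the class computed alike allow for that much.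

For this step too the sum came within the allowance: 32.3 kcal/mol, 0.9 kcal/mol from its barrier at B3LYP-D3(BJ)/def2-TZVP.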